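What sits on the reacting atoms? In `FC(F)(F)[C:4]([O:9][C@@H:2](c1ccoc1)[CH:5]=[CH2:6])=[NH:3]` a trifluoromethyl group stands on C4, and C4 also carries O9 and a doubly bonded N3. O9 links to C2. C2 bears a furan ring and C5, and C5 is doubly bonded to the methylene end C6.

What does this molecule become? The step as drawn is `FC(F)(F)[C:4]([O:9][C@@H:2](c1ccoc1)[CH:5]=[CH2:6])=[NH:3]>>FC(F)(F)[C:4](=[O:9])[NH:3][CH2:6]/[CH:5]=[CH:2]\c1ccoc1`.

The step drawn here, read from left to right, is a [3,3]-sigmatropic rearrangement of an allylic imidate to an amide (the Overman type).

Which bonds change? The new bond N3-C6 forms and O9-C2 breaks. C4-O9 rises to a double bond and N3-C4 drops to a single bond. C2-C5 rises to a double bond and C5-C6 drops to a single bond. At the saddle point the six reacting atoms form a ring in the chair shape.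

What might one foresee from the structures alone? The forecaster reasoned that the trifluoromethyl group would weaken the carbon-oxygen single bond and lower the barrier. It reasoned that the furan ring would stabilise positive character at C2 and lower the barrier further. The forecaster expected the new carbon-oxygen double bond to outweigh the lost carbon-nitrogen double bond in strength. It expected conjugation of the furan ring with the new alkene to add stabilisation. The reaction should therefore release energy.

How high is the barrier? Here the level is ωB97M-V/def2-TZVP//B3LYP-D3(BJ)/def2-SVP in the gas phase, energies are told in electronic energy and a barrier is measured from the reactant at its lowest located minimum, save where something else is named. The calculation arrives at a barrier of 34.9 kcal/mol at ωB97M-V/def2-TZVP//B3LYP-D3(BJ)/def2-SVP in the gas phase, in electronic energy, above the reactant at its lowest located minimum. The blind forecast of 26.0 kcal/mol for the barrier in electronic energy above the reactant at its lowest located minimum at ωB97M-V/def2-TZVP//B3LYP-D3(BJ)/def2-SVP in the gas phase lies 8.9 kcal/mol under the calculated value.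

What stands beside that number in other kinds of energy? Zero-point energy is the vibrational energy that a molecule keeps even in its lowest state. With this term included, the saddle point lies at a barrier of 33.7 kcal/mol at ωB97M-V/def2-TZVP//B3LYP-D3(BJ)/def2-SVP in the gas phase, in electronic energy with zero-point energy, above the reactant at its lowest located minimum. Enthalpy comes next, with a barrier of 33.3 kcal/mol at ωB97M-V/def2-TZVP//B3LYP-D3(BJ)/def2-SVP in the gas phase, in enthalpy, above the reactant at its lowest located minimum. Harmonic free energy gives a barrier of 35.5 kcal/mol at ωB97M-V/def2-TZVP//B3LYP-D3(BJ)/def2-SVP in the gas phase, in free energy (harmonic, 1 atm), above the reactant at its lowest located minimum. The treatment of low modes brings a barrier of 34.7 kcal/mol at ωB97M-V/def2-TZVP//B3LYP-D3(BJ)/def2-SVP in the gas phase, in free energy (low modes after Grimme, 1 atm), above the reactant at its lowest located minimum. The other standard state gives a barrier of 35.5 kcal/mol at ωB97M-V/def2-TZVP//B3LYP-D3(BJ)/def2-SVP in the gas phase, in free energy (harmonic, 1 M), above the reactant at its lowest located minimum. With the low modes treated once again, that state gives a barrier of 34.7 kcal/mol at ωB97M-V/def2-TZVP//B3LYP-D3(BJ)/def2-SVP in the gas phase, in free energy (low modes after Grimme, 1 M), above the reactant at its lowest located minimum.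

Where does the count start? All of these values start from the reactant at its lowest located minimum. The path has a starting point of its own, and from there the calculation shows a barrier of 35.1 kcal/mol at ωB97M-V/def2-TZVP//B3LYP-D3(BJ)/def2-SVP in the gas phase, in electronic energy, above the minimum at the reactant end of the path.

Where does the step lead? The path ends with a reaction energy of -17.5 kcal/mol at ωB97M-V/def2-TZVP//B3LYP-D3(BJ)/def2-SVP in the gas phase, in electronic energy, between the minima at the two ends of the path. The step has a reaction energy of -18.4 kcal/mol at ωB97M-V/def2-TZVP//B3LYP-D3(BJ)/def2-SVP in the gas phase, in electronic energy, between the reactant and the product, each at its lowest located minimum. The blind forecast of -20.0 kcal/mol for the reaction energy in electronic energy between the reactant and the product, each at its lowest located minimum at ωB97M-V/def2-TZVP//B3LYP-D3(BJ)/def2-SVP in the gas phase lies 1.6 kcal/mol under the calculated value and counts as a hit. The geometry level has a reaction energy of -21.9 kcal/mol at B3LYP-D3(BJ)/def2-SVP in the gas phase, in electronic energy, between the minima at the two ends of the path.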